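How high is the barrier of the following step? The step as drawn is `N1(CCC[C@H]1C(=O)N(c1[c:2]c(c(N2CCCCC2)cc1)C(N(C)C)=O)C[CH:3]=[CH2:8])c1nc(Nc2cc(F)cc(c2)F)ncc1Cl>>c1c(c(N2CCC[C@H]2C(N2C[CH:3][CH2:8][c:2]3c(C(N(C)C)=O)c(ccc23)N2CCCCC2)=O)nc(n1)Nc1cc(cc(c1)F)F)Cl`. The drawing shows an attack of an aryl radical on an allyl group that closes a six-membered ring. In the reactant, C2 is the radical centre of the benzene ring, bonded to the ring carbon bearing the dimethylamide group and to the ring carbon bearing the amide nitrogen. That nitrogen carries the allyl group and a carbonyl group, which links it to the pyrrolidine ring with its chlorinated pyrimidine substituent. The piperidine ring stands on the ring carbon next to the one with the dimethylamide group. C8 is the methylene end of the allyl group, and C3 is its inner alkene carbon. C8-C2 forms, C8-C3 falls to a single bond, and the unpaired electron is drawn on C3 in the product. How long is the forming bond at the transition state, and how far has the alkene bond stretched there? For the alkene, the calculation yields C8-C3 measuring 1.32 Å in the path's first minimum. The optimised structure of the saddle point has C8-C2 at 2.36 Å in the transition state and C8-C3 at 1.34 Å in the transition state. The ring-closed structure has C8-C2 at 1.52 Å at the end of the path and C8-C3 at 1.49 Å at the path's product end. What does this step cost in energy, and what does it return? The energies take the setting: gas-phase electronic energy, with barriers measured from the minimum on the reactant side. The source of the energies and structures is OrbMol v2 (a neural network potential). The ring closure faces a 4.1 kcal/mol barrier. The new ring comes with a reaction energy of -36.1 kcal/mol, from one end of the path to the other. The path started from a single initial conformer. The potential was trained to match ωB97M-V with def2-TZVPD.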